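We start with what stands on the board: `CC(C)/[CH:9]=[S+:7]/[O-:8].FC(F)(F)[C:4]#[CH:5]>>CC(C)[C@H:9]1[S:7][O:8][C:4](C(F)(F)F)=[CH:5]1`. The partner in the second reaction is `Cc1ccc(/[CH:9]=[S+:7]/[O-:8])cc1`, and it meets the same alkyne, `[CH:5]#[C:4]C(F)(F)F`. Let us read the atoms. In both reactions C9 carries one hydrogen and a double bond to S7, and S7 carries O8, with the formal positive charge on sulfur and the formal negative charge on oxygen. On the alkyne, C4 bears the trifluoromethyl group and C5 is the terminal carbon with its hydrogen. The one change sits directly on C9: an isopropyl group, joined through its central carbon, in one member, and a 4-methylphenyl group, joined through a ring carbon, in the other. C9 is a reacting atom, and it gains a bond to C5. O8 gains a bond to C4, and a five-membered ring closes. C9-S7 drops to a single bond, and C5-C4 drops to a double bond.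

What should a change on C9 do? The forecaster reasoned that the 4-methylphenyl group would stabilize the starting dipole by conjugation with the carbon-sulfur double bond. It reasoned that this conjugation would be lost once C9 pyramidalized, and that the aryl dipole would have to give it up on the way to the transition state. It thought that the isopropyl group would have no such conjugation to sacrifice. The forecaster concluded that the isopropyl member should have the lower barrier, and it guessed a figure for the gap.

Energies are given in electronic energy at ωB97M-V/def2-TZVP//B3LYP-D3(BJ)/def2-SVP in the gas phase, unless something else is named, and a barrier is counted from the separated molecules. The direction of the change: the blind forecast that the isopropyl member would have the lower barrier does not hold: the barrier in electronic energy above the separated molecules at ωB97M-V/def2-TZVP//B3LYP-D3(BJ)/def2-SVP in the gas phase for the isopropyl member, 19.2 kcal/mol, is higher than that for the 4-methylphenyl member, 16.8 kcal/mol. The blind forecast of 1.5 kcal/mol for the gap by which the isopropyl member would lie below the other, both barriers taken in electronic energy above the separated molecules at ωB97M-V/def2-TZVP//B3LYP-D3(BJ)/def2-SVP in the gas phase, came out 3.9 kcal/mol too large. Set the two members on one line and the barrier in electronic energy above the separated molecules at ωB97M-V/def2-TZVP//B3LYP-D3(BJ)/def2-SVP in the gas phase of the 4-methylphenyl member lies 2.4 kcal/mol below that of the isopropyl member.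

Now we look at each transition state, where the reacting atoms form a ring of five atoms in both members. The bond orders are of Wiberg's kind, in the IAO basis, at B3LYP-D3(BJ)/def2-SVP. We begin at C9, the atom that carries the change, and with it the bond to C5. The optimised structures have 2.23 Å for C9-C5 and 2.15 Å for O8-C4 at the transition state of the isopropyl member, and beside that 2.25 Å for C9-C5 and 2.08 Å for O8-C4 at the transition state of the 4-methylphenyl member. The two members are about the same in the C9-C5 distance, the share of its change in bond order that C9-C5 has made and the share of its change in bond order that O8-C4 has made, all at the transition state. Then comes the bond between the dipole's oxygen and the alkyne carbon that bears the trifluoromethyl group: O8-C4 at the transition state of the 4-methylphenyl member, 2.08 Å, is shorter than that bond at the transition state of the isopropyl member, 2.15 Å.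

Along the path, the transition state is early in both members. The step ends in the closed ring, and the reaction energy in electronic energy between the separate, relaxed molecules of the two sides at ωB97M-V/def2-TZVP//B3LYP-D3(BJ)/def2-SVP in the gas phase for the isopropyl member, -57.6 kcal/mol, is lower than that for the 4-methylphenyl member, -55.8 kcal/mol. Another pair of barriers stands beside these: the barrier in electronic energy above the separated molecules at B3LYP-D3(BJ)/def2-SVP in the gas phase for the 4-methylphenyl member, 8.0 kcal/mol, is lower than that for the isopropyl member, 9.2 kcal/mol.

Does the O8-C4 distance at the transition state go along with the barrier here?

In this pair the lower barrier in electronic energy above the separated molecules at ωB97M-V/def2-TZVP//B3LYP-D3(BJ)/def2-SVP in the gas phase goes with the shorter O8-C4 distance at the transition state.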